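Start at the reactant end of the path, where every bond is as drawn, and take nothing on trust: `C[N+:3](C)(C)[N-:8][C:2](=[O:1])[c:4]1cccc(Br)c1>>C[N:3](C)C.Brc1ccc[c:4]([N:8]=[C:2]=[O:1])c1`. As drawn, from left to right, this step is a Curtius-type rearrangement of an N-acyl aminimide, the carbon group passing from the acyl carbon to nitrogen as the tertiary amine leaves.

Read the left side atom by atom. N3 carries three methyl groups and a formal positive charge. It is bonded to N8, which carries a formal negative charge. N8 is bonded to C2, the acyl carbon, and C2 is double-bonded to O1. C2 is also bonded to C4, a carbon of the six-membered ring, and that ring bears a bromine meta to C4.

Now the right side. N3 stands apart with its three methyl groups, as the neutral tertiary amine. N8 stands between C4 and C2, and C2 still holds O1. As drawn, C4-N8 forms, C4-C2 breaks and N8-N3 breaks. C2-N8 rises to a double bond. C4 and N8 each stand in two of the three bonds that form or break. The drawing says nothing of heights or of sequence.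

Numbers need their terms. The level is B3LYP-D3(BJ)/def2-SVP in the gas phase, the energies are given in electronic energy and a barrier is counted from the minimum at the reactant end of the path, unless something else is named. The bond orders are of Wiberg's kind, in the IAO basis.

Keep the eye on N8. How far from it do C4 and N3 stand on the climb? 26% of the way along the stretch of the path in which the bonds change, the electronic energy at B3LYP-D3(BJ)/def2-SVP in the gas phase lies 29.4 kcal/mol above the minimum at the reactant end of the path; C4-N8 measures 2.09 Å (bond order 0.14), C4-C2 measures 1.58 Å (0.80), N8-N3 measures 1.93 Å (0.57).

Where does the transition state lie? The transition state lies at 42% of the stretch of the path in which the bonds change.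

How high is that saddle point? The calculation finds a barrier that comes to 36.2 kcal/mol in electronic energy above the minimum at the reactant end of the path at B3LYP-D3(BJ)/def2-SVP in the gas phase. Beside it stands a barrier that comes to 39.9 kcal/mol in electronic energy above the minimum at the reactant end of the path at ωB97M-V/def2-TZVP//B3LYP-D3(BJ)/def2-SVP in the gas phase.

What does the progress of the bonds say of that point? Judged by how far the bond changes have come at the transition state, 49% on average (under 40% early, over 60% late), the transition state is central; the per cent of the stretch says where it lies on the way, which is another measure.

Does N8-N3 stand apart from the other two there? At the transition state, C4-N8 is less advanced than N8-N3, and at the transition state, N8-N3 is further along than C4-C2.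

Do the bonds change together, or one after the other? Along the path C4-N8 lags behind N8-N3, and along the path N8-N3 changes before C4-C2.

Where does each bond pass its midpoint? N8-N3 is half changed at 31% of the stretch of the path in which the bonds change; C4-C2 is half changed at 49% of that stretch; C4-N8 is half changed at 51% of that stretch.

Along the path the bonds change in one stage.

Does C4 still hold C2 toward the close of the stretch, and what of N3? 99% of the way along the stretch of the path in which the bonds change, the electronic energy at B3LYP-D3(BJ)/def2-SVP in the gas phase lies 4.4 kcal/mol below the minimum at the reactant end of the path; C4-N8 measures 1.43 Å (bond order 0.96), C4-C2 measures 2.12 Å (0.05), N8-N3 measures 2.71 Å (0.01).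

The point at 99% of that stretch is not the path's end: its energy stands 22.5 kcal/mol above the minimum at the product end of the path. The calculation gives a reaction energy that comes to -26.9 kcal/mol in electronic energy between the minima at the two ends of the path at B3LYP-D3(BJ)/def2-SVP in the gas phase.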